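Look at the reaction on the board with me: `N#Cc1cccc(-c2ccccc2[C:8]2=[CH:10][C:3](=[O:1])[C:4](=[O:5])[O:6]2)c1>>N#Cc1cccc(-c2ccccc2[C:8]([CH:10]=[C:3]=[O:1])=[O:6])c1.[C-:4]#[O+:5]`. On seeing it, the forecaster pictured the ring carbon C4 leaving with O5 while the four other ring atoms would unfold into an open chain. The step drawn here, read from left to right, is a loss of carbon monoxide from a furan-2,3-dione to an alpha-oxoketene.

What can you read off the drawing yourself? The ring has five atoms: C8, C10, C3, C4 and O6. C4 carries O5 as a carbonyl oxygen, and C3 carries O1 in the same way. C8 carries an aryl ring, and that ring carries a second one with the cyano group. Two bonds break, O6-C4 and C4-C3, and both of them end on C4. Now follow the chain that stays behind. O6-C8 rises to a double bond, C3-C10 rises to a double bond, and C10-C8 drops to a single bond, while in the departing unit C4-O5 rises to a triple bond.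

Which of the two breaking bonds would stretch further? The forecaster reasoned that C4-C3 joins two electron-poor carbonyl carbons and is the weaker of the two. It expected that bond to be the more advanced one at the transition state, stretched a good deal. O6-C4 was expected to lag behind and to stay shorter, since the oxygen lone pair would still partly bind the departing carbon.

And how high would the climb be? The forecaster reasoned that this ring should fragment on heating, below pyrolysis temperatures. From that it inferred a barrier to match.

Where on the path would the transition state lie? The forecaster argued that both bonds would be appreciably but incompletely broken, with the ketene and the carbon monoxide only partly formed. It concluded that the transition state would be central.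

Now to the calculation, and to its terms: energies are given in free energy (low modes after Grimme, 1 M) at ωB97X-D/def2-SVP//B3LYP-D3(BJ)/def2-SVP in the gas phase, unless something else is named, and a barrier is counted from the reactant at its lowest located minimum. Where do the two ends of the path lie relative to each other? The step comes with a reaction energy of 8.5 kcal/mol in free energy (low modes after Grimme, 1 M) between the separate, relaxed molecules of the two sides at ωB97X-D/def2-SVP//B3LYP-D3(BJ)/def2-SVP in the gas phase.

How high is the climb, then? The calculation arrives at a barrier in free energy (low modes after Grimme, 1 M) above the reactant at its lowest located minimum at ωB97X-D/def2-SVP//B3LYP-D3(BJ)/def2-SVP in the gas phase that comes to 29.8 kcal/mol. The blind forecast of 30.0 kcal/mol for the barrier in free energy (low modes after Grimme, 1 M) above the reactant at its lowest located minimum at ωB97X-D/def2-SVP//B3LYP-D3(BJ)/def2-SVP in the gas phase was 0.2 kcal/mol too high, which counts as a hit.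

Next, take the lengths, one bond at a time. On the ring oxygen's side, you start from O6-C4 measuring 1.39 Å at the reactant end of the path and arrive at O6-C4 measuring 2.07 Å at the transition state. The forecast of 1.75 Å for O6-C4 was 0.32 Å too short.

Now the carbon-carbon bond of the departing unit. Here you start from C4-C3 measuring 1.56 Å at the reactant end of the path and arrive at C4-C3 measuring 2.07 Å at the transition state. The forecast of 2.05 Å for C4-C3 was 0.02 Å too short, which counts as a hit.

To follow the electrons you need one convention: the bond orders are of Wiberg's kind, in the IAO basis and the charges are IAO charges, at B3LYP-D3(BJ)/def2-SVP. What do the bonds outside the breaking pair look like? On the departing unit you find C4-O5 with a bond order of 2.39 at the transition state, and on the ketene end you find C3-O1 with a bond order of 1.95. Toward C8 the optimised structure has O6-C8 with a bond order of 1.57. Along the chain it has C3-C10 with a bond order of 1.44 and C10-C8 with a bond order of 1.21.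

What about the atoms around the departing carbon? The charge runs from -0.31 e on O6 at the reactant end of the path to -0.40 e on O6 at the transition state. On the departing carbon it runs from 0.47 e on C4 at the reactant end of the path to 0.27 e on C4 at the transition state. Its neighbour in the ring runs from 0.29 e on C3 at the reactant end of the path to 0.42 e on C3 at the transition state.

How far has each breaking bond come? The path brings you to O6-C4 with a bond order of 0.25 and C4-C3 with a bond order of 0.37. O6-C4 has made 75% of its change in bond order, and C4-C3 has made 58% of its change in bond order. The forecast that C4-C3 would be the more advanced bond does not hold. As for the sequence, along the path C4-C3 lags behind O6-C4. Along the path the bonds change in one stage. The two breaking bonds have made 67% of their change in bond order on average at the transition state.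

And the place of the transition state on the path? The blind forecast that the transition state would be central does not hold: the transition state is late. For steps of this kind the more reliable ωB97M-V/def2-TZVP puts the reaction energy about 8 kcal/mol lower than ωB97X-D/def2-SVP does, which would make it about 0 kcal/mol in free energy for this step. For steps of this kind ωB97M-V/def2-TZVP puts the barrier about 6 kcal/mol lower than ωB97X-D/def2-SVP does.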